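Two groups sit on or next to the reacting atoms in `COC(=O)C[N+:4](=[CH2:2])[O-:6].C[Se][CH:1]=[CH2:9]>>COC(=O)C[N:4]1[CH2:2][CH2:9][C@H:1]([Se]C)[O:6]1`. N4, the middle of the three-atom unit C2, N4, O6, carries a methylene that bears the ester group. C2 is a bare methylene end, and the formal charges stand on N4, positive, and on O6, negative. In the alkene the methylseleno group stands on C1, and C9 is the unsubstituted end.

As drawn, from left to right, this step is a 1,3-dipolar cycloaddition of a nitrone to an alkene.

Two bonds form, C2-C9 and O6-C1, and the product has N4, C2, C9, C1 and O6 in a five-membered ring, with the methylseleno group on C1. In the same step C2-N4 drops to a single bond and C9-C1 drops to a single bond. The saddle point and the minima on both sides were optimised at B3LYP-D3(BJ)/def2-SVP in the gas phase. At the saddle point the reacting atoms form a ring of five atoms, and its shape is endo, with methylseleno as the reference group. Every other level named here is a single point on those geometries. How high is the saddle point above the separated molecules, and how far does that number differ from level to level? Does the reaction energy differ by as much?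

What follows is electronic energy at B3LYP-D3(BJ)/def2-SVP in the gas phase, with each barrier counted from the separated molecules, wherever nothing else is named.

The shifts come before the barriers themselves, taken one level at a time. In electronic energy in the gas phase, the change from B3LYP-D3(BJ)/def2-SVP to B3LYP/6-31G(d)//B3LYP-D3(BJ)/def2-SVP raises the barrier, counted from the separated molecules, by 9.4 kcal/mol. With another basis set in the single point, in electronic energy in the gas phase, the change from B3LYP-D3(BJ)/def2-SVP to B3LYP/def2-SVP//B3LYP-D3(BJ)/def2-SVP raises the barrier, counted from the separated molecules, by 10.1 kcal/mol. The remaining three levels share one basis set and differ in their functionals. Keeping the functional name of the geometry's own level, in electronic energy in the gas phase, the change from B3LYP-D3(BJ)/def2-SVP to B3LYP-D3(BJ)/def2-TZVP//B3LYP-D3(BJ)/def2-SVP raises the barrier, counted from the separated molecules, by 5.9 kcal/mol. Turning to another functional, in electronic energy in the gas phase, the change from B3LYP-D3(BJ)/def2-SVP to M06-2X/def2-TZVP//B3LYP-D3(BJ)/def2-SVP raises the barrier, counted from the separated molecules, by 8.0 kcal/mol. For the remaining level, in electronic energy in the gas phase, the change from B3LYP-D3(BJ)/def2-SVP to PBE0-D3(BJ)/def2-TZVP//B3LYP-D3(BJ)/def2-SVP raises the barrier, counted from the separated molecules, by 4.4 kcal/mol.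

Now the barriers themselves, in the same sequence of levels. On the geometries optimised at B3LYP-D3(BJ)/def2-SVP, the saddle point's and those of the minima on both sides, the barrier in electronic energy above the separated molecules in the gas phase comes to 2.2 kcal/mol at B3LYP-D3(BJ)/def2-SVP, 11.6 kcal/mol at B3LYP/6-31G(d), 12.3 kcal/mol at B3LYP/def2-SVP, 8.1 kcal/mol at B3LYP-D3(BJ)/def2-TZVP, 10.2 kcal/mol at M06-2X/def2-TZVP and 6.6 kcal/mol at PBE0-D3(BJ)/def2-TZVP.

What remains open is the energy between the two sides of the step, again level by level. The geometry's own level comes to a reaction energy of -36.6 kcal/mol at B3LYP-D3(BJ)/def2-SVP in the gas phase, in electronic energy, between the separate, relaxed molecules of the two sides. The next two single points give a reaction energy of -30.5 kcal/mol at B3LYP/6-31G(d)//B3LYP-D3(BJ)/def2-SVP in the gas phase, in electronic energy, between the separate, relaxed molecules of the two sides and a reaction energy of -27.6 kcal/mol at B3LYP/def2-SVP//B3LYP-D3(BJ)/def2-SVP in the gas phase, in electronic energy, between the separate, relaxed molecules of the two sides. The three remaining ones give a reaction energy of -28.6 kcal/mol at B3LYP-D3(BJ)/def2-TZVP//B3LYP-D3(BJ)/def2-SVP in the gas phase, in electronic energy, between the separate, relaxed molecules of the two sides, a reaction energy of -36.8 kcal/mol at M06-2X/def2-TZVP//B3LYP-D3(BJ)/def2-SVP in the gas phase, in electronic energy, between the separate, relaxed molecules of the two sides and a reaction energy of -37.1 kcal/mol at PBE0-D3(BJ)/def2-TZVP//B3LYP-D3(BJ)/def2-SVP in the gas phase, in electronic energy, between the separate, relaxed molecules of the two sides.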